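`C[C:1](=[O:3])[C@@H:5](c1ccncc1)[SiH3:4]>>C/[C:1]([O:3][SiH3:4])=[CH:5]\c1ccncc1`

`CC(=O)[CH:5]([C:1](C)=[O:3])[SiH3:4]>>CC(=O)/[CH:5]=[C:1](\C)[O:3][SiH3:4]`

The pair shown is made of two reactions of a single class: from left to right as drawn, a 1,3-shift of a silyl group from carbon to oxygen each time.

In both the 4-pyridyl member and the acetyl member, the left-hand side is a methyl ketone: C1 carries the methyl group and a double bond to O3, and C5, joined to C1, carries one hydrogen and the silyl group with its silicon atom Si4. The right-hand side of each reaction is an enol silyl ether, with Si4 on O3. New on the right-hand side: Si4-O3 forms, and C5-C1 rises to a double bond. Gone from the left-hand side: Si4-C5 breaks, and C1-O3 drops to a single bond. The one group changed between the members is the remaining substituent on C5. In the 4-pyridyl member it is a pyridine ring, bound to C5 through the ring carbon para to the nitrogen. In the acetyl member it is a second acetyl group, bound to C5 through its carbonyl carbon. On the left-hand side this group stands on C5, an atom whose bond to Si4 breaks, and next to C1. On the right-hand side it stands on C5 as well, at one end of the new double bond.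

Both reaction energies are defined alike: the difference between the reactant and the product, each at its lowest located minimum, with the left-hand side subtracted; lower means more negative or less positive, and a lower member is named only where the two differ by more than 1.0 kcal/mol; reactants and products keep the structures optimised at B3LYP-D3(BJ)/def2-SVP, at whichever level their energy is computed; the reaction energies compared are electronic ones, for the gas phase.

At B3LYP-D3(BJ)/def2-SVP, -8.5 kcal/mol is computed as the reaction energy of the 4-pyridyl member, -11.9 kcal/mol as that of the acetyl member; the acetyl member's reaction energy is the lower of the two, by 3.4 kcal/mol.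

The reaction energies at ωB97M-V/def2-TZVP are -9.7 kcal/mol (the 4-pyridyl member) and -12.6 kcal/mol (the acetyl member); the difference comes to 2.9 kcal/mol, and the lower value belongs to the acetyl member.

Run the acetyl member's reaction forwards and the 4-pyridyl member's backwards, on paper: the energy of that exchange is the acetyl member's reaction energy less the 4-pyridyl member's.

Putting ωB97M-V/def2-TZVP in place of B3LYP-D3(BJ)/def2-SVP shifts the 4-pyridyl member's reaction energy by -1.2 kcal/mol and the acetyl member's by -0.7 kcal/mol; the difference between the two changes by 0.5 kcal/mol, from -3.4 kcal/mol to -2.9 kcal/mol.

In this class, where 196 pairs of 185 reactions are counted, this change of level shifts a reaction energy by 1.6 kcal/mol and the difference within a pair by 0.6 kcal/mol, median sizes; in eight pairs out of ten the difference changes by at most 1.2 kcal/mol; of 145 pairs with a lower member at B3LYP-D3(BJ)/def2-SVP, that member is still the lower at ωB97M-V/def2-TZVP in 129, the other one in none, and the call is too close in 16; this pair is part of that count.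

In the case of one more pair from this class, the difference at ωB97M-V/def2-TZVP can be put equal to the one at B3LYP-D3(BJ)/def2-SVP, a rule that is off by 1.2 kcal/mol or less eight times out of ten; the lower member stays the lower in 129 of 145 pairs that can be ranked; one reaction energy alone shifts by 1.6 kcal/mol in the median, at least double the 0.6 kcal/mol of a difference; what is measured is the change of level, not the error of either level.

Carried over unchanged, this pair's difference would be off by 0.5 kcal/mol, within the 1.2 kcal/mol allowed; the ranking is the same both times: the acetyl member lies lower at B3LYP-D3(BJ)/def2-SVP and at ωB97M-V/def2-TZVP.

How often such an estimate holds was counted on some computed cases of the class; for further cases it may hold less often.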